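What happens to the bonds in the step `O=Cc1ccc([C:6]#[N+:7][S-:9])cc1.N#C[C:5]#[C:2]C#N>>N#C[c:5]1[c:6](-c2ccc(C=O)cc2)[n:7][s:9][c:2]1C#N`, and what barrier does it have?

The bonds to be made are C6-C5 and S9-C2; C6-N7 and C5-C2, both drawn triple on the left, are the two that stand as ring bonds on the right. As drawn, from left to right, this step is a 1,3-dipolar cycloaddition of a nitrile sulfide to an alkyne.

The nitrile sulfide `O=Cc1ccc([C:6]#[N+:7][S-:9])cc1` holds a chain of three atoms, C6, N7 and S9, with a triple bond C6-N7, a single bond from N7 to S9, a formal plus charge on N7 and a formal minus charge on S9. Its carbon end, C6, carries a benzene ring, and that ring has an aldehyde group at the para position. Its sulfur end, S9, bears nothing beyond N7. In the alkyne `N#C[C:5]#[C:2]C#N`, C5 and C2 are joined by the triple bond and each carries one cyano group. The two alkyne carbons are equivalent as drawn, so only one product can be drawn from this pair.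

The two ends of the chain are the atoms that take new partners: C6 bonds to C5, and S9 bonds to C2. N7 takes no new partner. No bond is broken outright, as the chain stays joined and so do C5 and C2.

The product `N#C[c:2]1[s:9][n:7][c:6](-c2ccc(C=O)cc2)[c:5]1C#N` has one new ring, a five-membered isothiazole, closed by the two new bonds. S9 now links N7 to C2, C6 bears the benzene ring, C5 and C2 each keep their cyano group, and the formal charges are gone.

On geometries from B3LYP-D3(BJ)/def2-SVP throughout: electronic energies in the gas phase, with barriers from the separated molecules. The barrier of this step: 2.6 kcal/mol at B3LYP-D3(BJ)/def2-SVP; 3.9 kcal/mol at ωB97M-V/def2-TZVP; the move, +1.3 kcal/mol. The 298 steps of its class computed alike show +3.9 kcal/mol in the median for that change, eight of ten between +3.2 kcal/mol and +5.3 kcal/mol: this step lies under the lower end of that span. In eight of ten or more of these steps the class's median, added to the barrier at B3LYP-D3(BJ)/def2-SVP, gave the barrier at ωB97M-V/def2-TZVP to within 1.4 kcal/mol: on a next step of the class computed alike allow for that much. Tried on this step: 6.5 kcal/mol expected, 3.9 kcal/mol found at ωB97M-V/def2-TZVP: off by 2.6 kcal/mol, outside the allowance.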